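Which bonds change in this step, and what barrier does it carry? Start from the drawing, `C/[C:7](N[NH:2][CH:5]=O)=[N:1]\O>>C[C:7]1([N:1](O)[CH:5]=O)N[NH:2]1`, where a formyl group sits on N2 and a hydroxyl group sits on N1. Steps of two public data sets, computed anew, with the same pattern of forming, breaking and order-changing bonds between the same elements make up its class.

Now read the reactant along its open chain. C7 bears a methyl group, a double bond to N1, and a single bond to a nitrogen that carries no label. That unlabelled nitrogen bears one hydrogen and is bonded in turn to N2. N2 also bears one hydrogen, and its remaining bond goes to C5, the carbon of the formyl group. C5 holds one hydrogen and a double bond to oxygen. N1, at the other end of the double bond from C7, bears the hydroxyl group. The reactant has no ring. The four reacting atoms are C7, N1, N2 and C5, with the unlabelled nitrogen linking C7 to N2. The methyl group, the hydroxyl group and the carbon-oxygen double bond of the formyl group keep their bonds as drawn.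

Two bonds form and one breaks. N2-C5 breaks, which takes the formyl carbon off N2. C5-N1 forms, which puts that carbon on N1. N2-C7 forms, joining N2 directly to the carbon that holds the unlabelled nitrogen. C7-N1 drops to a single bond. At the saddle point the reacting atoms form a ring of four atoms.

The product has a new three-membered ring made of C7, N2 and the unlabelled nitrogen. Outside that ring, C7 bears the methyl group and N1, and N1 bears both the hydroxyl group and the formyl group.

Barriers from the minimum at the reactant end of the path, in electronic energy, in the gas phase, on geometries optimised at B3LYP-D3(BJ)/def2-SVP. This step's barrier reads 71.6 kcal/mol at B3LYP/def2-SVP and 71.4 kcal/mol at B3LYP-D3(BJ)/def2-SVP, a move by -0.2 kcal/mol. Eight of ten of the 101 steps of its class computed alike show a move between -1.7 kcal/mol and +0.2 kcal/mol, with a median of -0.6 kcal/mol: this step lies inside that span. In eight of ten or more of these steps the class's median, added to the barrier at B3LYP/def2-SVP, gave the barrier at B3LYP-D3(BJ)/def2-SVP to within 1.1 kcal/mol: on a next step of the class computed alike allow for that much. For this step the sum is 71.0 kcal/mol and the barrier at B3LYP-D3(BJ)/def2-SVP 71.4 kcal/mol: 0.4 kcal/mol apart, within the allowance; without the median added the miss is 0.2 kcal/mol; this step is itself among the 101 steps counted.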